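In `[NH:3]=[NH+:4][NH-:7].[CH:8]#[CH:9]>>[NH:3]1[NH:4][NH:7][CH:9]=[CH:8]1` you have to make N3-C8 and N7-C9, and as drawn no bond breaks. So what pays for the two new bonds? N3-N4 drops to a single bond, and C8-C9, a triple bond as drawn on the left, is a double bond as drawn on the right.

Where do the new bonds attach? Take the three nitrogens: N3, N4 and N7 make an open chain with N4 in the middle. N3 is joined to N4 by a double bond, and N7 is joined to N4 by a single bond. N4 carries the formal plus charge and N7 the formal minus charge. The other partner is a bare two-carbon unit, C8 and C9, each atom with one hydrogen.

Now close the chain onto that unit: N3 reaches C8, N7 reaches C9, and a five-membered ring results, with N3, N4, N7, C9 and C8 in that order around it. Every atom keeps its one hydrogen. What becomes of the formal charges? In the product they are gone: all three nitrogens are neutral, each with one hydrogen and three single bonds. N4-N7 is drawn single on both sides.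

You can check the bookkeeping yourself. Count the lines between the five non-hydrogen atoms and you get six on the left and six on the right: N3-N4 and C8-C9 give up one line each, and N3-C8 and N7-C9 take one line each. At the saddle point between the two sides, the reacting atoms form a ring of five atoms.

Each number in a solvent rests on single points at the gas-phase geometries, in electronic energy at B3LYP-D3(BJ)/def2-SVP, and is set against the gas phase; the barrier is counted from the complex of the two partners; up to 0.5 kcal/mol counts as about the same. The calculation gives this step a barrier of 15.8 kcal/mol in the gas phase. Acetonitrile raises the barrier by 1.9 kcal/mol in the conductor-like model and raises it by 1.5 kcal/mol in SMD. Toluene raises the barrier by 1.1 kcal/mol in the conductor-like model and raises it by 0.4 kcal/mol in SMD: the second counts as about the same as in the gas phase. Of the two solvents in the conductor-like model, acetonitrile gives the higher barrier, by 0.8 kcal/mol. Charges are IAO charges. The labelled atoms are N3, N4 and N7 of the nitrogen chain and C8 and C9 of the two-carbon partner, and at them N3-C8 and N7-C9 form, N3-N4 drops to a single bond and C8-C9 drops to a double bond. At the transition state the labelled atoms bear 0.25 e less charge, signs aside, than at the reactant end of the path. Of every 100 steps computed alike whose labelled atoms bear over 0.10 e less charge, signs aside, at the transition state, acetonitrile in the conductor-like model lowers the barrier in 31, leaves it about the same in 35 and raises it in 34: this step is one of the 34 with the higher barrier; in SMD acetonitrile raises this step's barrier.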